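A forecaster working on this case had the drawn structures of both ends, the list of bonds that change, and the name of the method and the medium. No computed energy, distance or bond order was in view. The step as drawn is `C=[C:7]([C:6](=O)O)[C:5](CN)=[CH2:9]>>C=[C:7]=[C:5](CN)[CH2:9][C:6](=O)O`. Read from the structures, C6, the carbon of the acid group, starts on C7 and ends on C9, the methylene end of the diene, while the aminomethyl group stays on C5. C6-C7 breaks and C6-C9 forms. C5-C9 drops to a single bond and C7-C5 rises to a double bond, which leaves the allene of the product, with its acid group now attached through the methylene carbon C9. No bond to hydrogen or to a heteroatom is touched.

The forecaster reasoned that a thermal shift of a carbon group of this kind is intrinsically difficult. It thought that C6 must stay bonded to both ends through a cyclic array of four atoms, and that orbital symmetry offers no comfortable path. The forecaster judged that the carbonyl pi system of the acid group would soften this somewhat. The forecaster concluded that the barrier would still stand above ordinary pericyclic values. The forecaster argued that the product, an allene with an isolated acid, would lie above the conjugated reactant in energy. It reasoned that this would push the transition state toward the product side. Both changing bonds were expected to be stretched beyond normal single-bond length, with C6-C9 somewhat shorter than C6-C7. The forecaster concluded that the transition state would be late.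

The calculation locates a saddle point with a single imaginary frequency of 989i cm-1, and the path runs in one stage. Geometry can be taken up bond by bond. The bond being made ends with a C6-C9 distance of 1.51 Å at the product end of the path. At the saddle point the same pair of atoms has a C6-C9 distance of 1.90 Å at the transition state. The forecast of 2.10 Å for C6-C9 came out 0.20 Å too long. The bond being broken starts with a C6-C7 distance of 1.50 Å at the reactant end of the path, and the saddle point has a C6-C7 distance of 1.87 Å at the transition state. The forecast of 2.22 Å for C6-C7 came out 0.35 Å too long.

The height of this structure is the next question. The level is M06-2X/def2-TZVP//B3LYP-D3(BJ)/def2-SVP in the gas phase and the energies are given in electronic energy, unless something else is named; a barrier is counted from the minimum at the reactant end of the path. The migration of C6 has a barrier in electronic energy above the minimum at the reactant end of the path at M06-2X/def2-TZVP//B3LYP-D3(BJ)/def2-SVP in the gas phase that comes to 92.5 kcal/mol. The blind forecast of 52.0 kcal/mol for the barrier in electronic energy above the minimum at the reactant end of the path at M06-2X/def2-TZVP//B3LYP-D3(BJ)/def2-SVP in the gas phase came out 40.5 kcal/mol too low. The step as a whole carries a reaction energy in electronic energy between the minima at the two ends of the path at M06-2X/def2-TZVP//B3LYP-D3(BJ)/def2-SVP in the gas phase that comes to 9.1 kcal/mol.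

The electronic description of the saddle point remains to be examined. By bond order is meant the Wiberg bond order in the IAO basis, by charge the IAO charge, at B3LYP-D3(BJ)/def2-SVP. The two bonds at the migrating carbon carry a bond order of 0.48 for C6-C9 at the transition state and a bond order of 0.49 for C6-C7. The remaining two bonds of the four-atom array carry a bond order of 1.23 for C7-C5 and a bond order of 1.22 for C5-C9. The migrating carbon itself has 0.51 e on C6 at the reactant end of the path and 0.52 e on C6 at the transition state. In the motion across the saddle point, of the stretching of the two forming and breaking bonds in the imaginary mode, C6-C9 makes up 48%. Along the path C6-C7 and C6-C9 change together, and the structure has a synchronicity of 0.97 at the transition state. C6-C9 has made 49% of its change in bond order at the transition state, and C6-C7 has made 52% of its change in bond order. On average the two forming and breaking bonds stand at 51% of their change in bond order. As to the position of the saddle point on the path, the blind forecast that the transition state would be late does not hold: the saddle point is central.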